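In `C[c:1]1[n:5][n:6][n:2](-c2cccc(C3CC3)c2)[n:9]1>>C[C:1]#[N+:9][N-:2]c1cccc(C2CC2)c1.[N:5]#[N:6]` the bonds that have to be broken are C1-N5 and N2-N6, and the bonds that have to gain order are C1-N9 and N6-N5. As drawn, from left to right, this step is a loss of dinitrogen from a 2,5-disubstituted tetrazole to a nitrile imine. The reactant `C[c:1]1[n:5][n:6][n:2](-c2cccc(C3CC3)c2)[n:9]1` is a single uncharged molecule that holds a five-membered ring of one carbon and four nitrogens. Going round the ring, C1 is bonded to N5, N5 to N6, N6 to N2, N2 to N9, and N9 back to C1. C1 is the one ring carbon and bears a methyl group. N2 bears an aryl group: a phenyl ring with a three-membered cyclopropyl ring at the meta position. N5, N6 and N9 carry no substituent, and the ring holds no hydrogen atom. N9 stands between the two substituted ring atoms and is bonded to both. Both bonds that break lie in the ring, and they are the two outer ring bonds of the adjacent pair N5 and N6. That pair leaves as one unit, the dinitrogen `[N:5]#[N:6]`, with N6-N5 as its triple bond. One molecule thus gives two. The second product, `C[C:1]#[N+:9][N-:2]c1cccc(C2CC2)c1`, is an open chain in which the five-membered ring is gone. C1-N9 is drawn there as a triple bond, N9 bears a formal positive charge and N2 a formal negative charge, and the net charge of this molecule is zero. N9 stays bonded to C1 and to N2, the two neighbours it had in the ring. The methyl group, the phenyl ring and the cyclopropyl ring are drawn alike on both sides of the reaction. Both barriers are electronic energies in the gas phase, counted from the minimum at the reactant end of the path, on geometries from B3LYP-D3(BJ)/def2-SVP. Between B3LYP-D3(BJ)/def2-SVP and ωB97M-V/def2-TZVP this step's barrier moves by +7.5 kcal/mol: from 39.7 kcal/mol to 47.2 kcal/mol. The class's own record, 40 steps computed alike: a median move of +7.5 kcal/mol, eight of ten from +7.2 kcal/mol to +7.8 kcal/mol: this step lies inside that span. For a next step of this class computed alike: add the class's median to the barrier at B3LYP-D3(BJ)/def2-SVP and allow for 0.3 kcal/mol: so near the sum came to the barrier at ωB97M-V/def2-TZVP in eight of ten or more of these steps. Tried on this step: 47.2 kcal/mol expected, 47.2 kcal/mol found at ωB97M-V/def2-TZVP: off by 0.0 kcal/mol, inside the allowance.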